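`C=C/[CH:5]=[N+:1](/C)[O-:9].FC(F)(F)[C:4]#[CH:6]>>C=C[C@H:5]1[N:1](C)[O:9][C:4](C(F)(F)F)=[CH:6]1`

`CC/[CH:5]=[N+:1](/C)[O-:9].FC(F)(F)[C:4]#[CH:6]>>CC[C@@H:5]1[N:1](C)[O:9][C:4](C(F)(F)F)=[CH:6]1`

The pair shown is made of two reactions of a single class: each time, from left to right as drawn, a 1,3-dipolar cycloaddition of a nitrone to an alkyne.

The single change between the two structures lies on C5: the vinyl member carries a vinyl group there, the ethyl member an ethyl group. On the left-hand side of each reaction stand two molecules. One is the nitrone, in which C5 is double-bonded to N1, N1 bears a methyl group and a formal positive charge, and O9, bonded to N1, bears a formal negative charge. The other, common to both members, is an alkyne: C4 and C6 are joined by a triple bond, C4 bears a trifluoromethyl group and C6 a hydrogen. On the right-hand side stands one molecule, a neutral five-membered ring of the atoms C5, N1, O9, C4 and C6. Two bonds form, C5-C6 and O9-C4. C5-N1 drops to a single bond. C6-C4 passes from a triple to a double bond. No bond is gone entirely; the formal charges on N1 and O9 are gone. The changed group sits directly on an atom whose bonds change: on C5, an end of the C5-N1 double bond on the left and, on the right, the ring carbon that holds the new C5-C6 bond.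

Both reaction energies are defined alike: the difference between the separate, relaxed molecules of the two sides, with the left-hand side subtracted; gas phase and electronic energy are common to the four reaction energies; a difference of 1.0 kcal/mol or less is too close to call; above that, the lower reaction energy is the more negative or less positive one; the four numbers rest on the structures optimised at B3LYP-D3(BJ)/def2-SVP.

The vinyl member's reaction energy at B3LYP-D3(BJ)/def2-SVP amounts to -46.5 kcal/mol, the ethyl member's to -53.4 kcal/mol; the ethyl member's reaction energy is the lower of the two, by 6.9 kcal/mol.

At B3LYP-D3(BJ)/def2-TZVP the vinyl member shows a reaction energy of -39.4 kcal/mol, the ethyl member one of -45.9 kcal/mol, so that the ethyl member lies 6.5 kcal/mol lower.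

The ethyl member's reaction energy less the vinyl member's equals the energy of an exchange on paper, in which the ethyl member's reaction runs forwards and the vinyl member's backwards.

Between B3LYP-D3(BJ)/def2-SVP and B3LYP-D3(BJ)/def2-TZVP the shifts in reaction energy are +7.1 kcal/mol for the vinyl member, +7.5 kcal/mol for the ethyl member: the difference goes from -6.9 kcal/mol to -6.5 kcal/mol, a change of 0.4 kcal/mol.

Within the class (482 counted pairs from 461 reactions), a pair's difference changes by a median of 0.6 kcal/mol, against 7.5 kcal/mol for a reaction energy alone, both as sizes; in eight pairs out of ten the change is 1.1 kcal/mol or less; for the 315 pairs that can be ranked at B3LYP-D3(BJ)/def2-SVP, the ranking at B3LYP-D3(BJ)/def2-TZVP is the same in 285, reversed in none and too close to call in 30; the pairs counted for the class include this pair.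

For a pair of the class that was not counted, take the difference at B3LYP-D3(BJ)/def2-TZVP to be its value at B3LYP-D3(BJ)/def2-SVP: within 1.1 kcal/mol of that value eight times out of ten; in 285 of the 315 ranked pairs the lower member stays the same; single reaction energies are shifted at least twice as much, 7.5 kcal/mol against 0.6 kcal/mol in the median; whether either level is right in itself, these counts do not say.

This pair: a change of 0.4 kcal/mol in the difference, within the 1.1 kcal/mol that covers eight pairs in ten; the ranking is the same both times: the ethyl member lies lower at B3LYP-D3(BJ)/def2-SVP and at B3LYP-D3(BJ)/def2-TZVP.

How often such an estimate holds was counted on some computed cases of the class; for further cases it may hold less often.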